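`Clc1ccc(/[CH:9]=[S+:2]/[O-:6])cc1.c1coc([C:1]#[CH:7])n1>>Clc1ccc([C@@H:9]2[S:2][O:6][CH:7]=[C:1]2c2ncco2)cc1`

`Clc1ccc(/[CH:9]=[S+:2]/[O-:6])cc1.FC(F)(F)[C:1]#[CH:7]>>FC(F)(F)[C:1]1=[CH:7][O:6][S:2][C@@H:9]1c1ccc(Cl)cc1`

The two reactions drawn here belong to one class: read from left to right, each is a 1,3-dipolar cycloaddition of a sulfine (a thiocarbonyl oxide) to an alkyne.

Same in both the oxazol-2-yl member, drawn first, and the trifluoromethyl member, drawn second: the sulfine, and the bonds it makes. In the sulfine, C9 carries one hydrogen and a para-chlorophenyl ring and is double-bonded to S2. S2 carries O6, with a formal plus on sulfur and a formal minus on oxygen. The three-atom unit to keep in mind is C9, S2, O6, with sulfur in the middle. The partner is a terminal alkyne: C7 with its hydrogen, triple-bonded to C1.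

Two bonds form, C9-C1 and O6-C7, and no bond breaks outright as drawn. C9-S2 drops to a single bond. C1-C7 goes from triple to double. The formal charges are gone from the drawn products.

The changed group is the substituent on C1, an atom that gains a bond. In the oxazol-2-yl member it is an oxazole ring, five-membered with one oxygen and one nitrogen, joined through the carbon between those two. In the trifluoromethyl member it is a carbon bearing three fluorines.

Each product is a five-membered ring of C9, S2, O6, C7 and C1, drawn with one stereocentre at C9, and each keeps its group on C1.

Every barrier below is an electronic energy at B3LYP-D3(BJ)/def2-SVP; which barrier is the lower is said only for gaps over 1.0 kcal/mol; the two barriers have one kind of zero: the separated molecules; no structure is optimised anew in the solvent model: the geometries are the gas-phase ones.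

In the gas phase one finds a barrier of 5.4 kcal/mol for the oxazol-2-yl member and of 4.4 kcal/mol for the trifluoromethyl member: the two lie 1.0 kcal/mol apart, too close to call.

The barriers in a conductor-like polarizable continuum model of toluene are 7.4 kcal/mol for the oxazol-2-yl member and 6.1 kcal/mol for the trifluoromethyl member; between the two lies a gap of 1.3 kcal/mol, the trifluoromethyl member being the lower.

Set against the gas phase, the conductor-like model of toluene moves the oxazol-2-yl member's barrier by +2.0 kcal/mol and the trifluoromethyl member's by +1.7 kcal/mol; taken as the trifluoromethyl member's barrier less the oxazol-2-yl member's, the gap is -1.0 kcal/mol in the gas phase and -1.3 kcal/mol in the conductor-like model of toluene, a move of 0.3 kcal/mol.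

Taking the counted pairs of the class together, 562 pairs of 457 reactions, by size, the median move is 1.6 kcal/mol for a barrier and 0.2 kcal/mol for a gap, and eight gaps of ten move by 0.5 kcal/mol or less; of the 276 pairs whose gap is called in the gas phase, the order is kept in the conductor-like model of toluene by 243, turned round by none and too close to call for 33; the count holds this pair too.

Where a further pair of the class comes in, the gap in the conductor-like model of toluene is estimated as the gap in the gas phase, plus or minus 0.5 kcal/mol in eight cases of ten; a single barrier is another matter: its median move, 1.6 kcal/mol, is at least twice the gap's, 0.2 kcal/mol; these numbers are on the change of medium alone, not on how true the continuum model is.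

The gap of this pair moves by 0.3 kcal/mol, which lies within the 0.5 kcal/mol of eight in ten; too close to call in the gas phase, the pair's order is called in the conductor-like model of toluene: the trifluoromethyl member has the lower barrier.

How often such an estimate holds was counted on some computed cases of the class; for further cases it may hold less often.

A basis as small as def2-SVP describes oxidised sulfur poorly. Outside that comparison, on the same geometries, the more reliable ωB97M-V/def2-TZVP gives gas-phase barriers of 16.3 kcal/mol for the oxazol-2-yl member and 14.4 kcal/mol for the trifluoromethyl member.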